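In `CCC(=O)[N-:1][N+:6](C)=[CH2:4].CS[C:5]#[C:3]C>>CCC(=O)[N:1]1[N:6](C)[CH2:4][C:3](C)=[C:5]1SC`, two bonds have to be made, C4-C3 and N1-C5. As drawn, from left to right, this step is a 1,3-dipolar cycloaddition of an azomethine imine to an alkyne. The azomethine imine is a three-atom chain: the methylene carbon C4 is doubly bonded to N6, which carries the formal positive charge and a methyl group, and N6 is singly bonded to N1, which carries the formal negative charge and a propanoyl group. In the alkyne, C3 bears a methyl group and C5 a methylthio group. C4-C3 links the methylene carbon to the methyl-bearing alkyne carbon, and N1-C5 links the acylated nitrogen to the sulfur-bearing one. In the same step, C4-N6 drops to a single bond and the triple bond C3-C5 drops to a double bond. The product has a new five-membered ring of N1, N6, C4, C3 and C5, in which neither nitrogen carries a formal charge. The two barriers are taken from the separated molecules; one level serves throughout, B3LYP-D3(BJ)/def2-SVP in the gas phase, for geometries and harmonic frequencies too; in this class two molecules meet at the saddle point. The energy that vibrations keep at absolute zero, the zero-point energy, differs between starting point and saddle point: that difference is added to the electronic barrier. For this step the calculation gives 8.3 kcal/mol in electronic energy and 9.5 kcal/mol with zero-point energy: its correction is +1.2 kcal/mol. 392 steps counted for the class: a median correction of +1.0 kcal/mol, four in five between +0.7 kcal/mol and +1.4 kcal/mol; this step's correction lies inside that range. To estimate a further step of this class, add 1.0 kcal/mol to its electronic barrier and expect to be within 0.4 kcal/mol, as for at least four in five counted steps. For this step the sum is 9.3 kcal/mol, the computed barrier 9.5 kcal/mol: a gap of 0.2 kcal/mol, inside the margin.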